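`CC(C)(C)[N:3]=[N+:2]=[N-:6].C[C:1]1=[CH:7]C1`

Look at the ring in which everything happens: five atoms, N3, N2, N6, C7 and C1, and every bond that changes lies on it. To name the players, partner A is `CC(C)(C)[N:3]=[N+:2]=[N-:6]`, which bears N2, N3 and N6, and partner B is `C[C:1]1=[CH:7]C1`, which bears C1 and C7. The whole step, with its labels, is `CC(C)(C)[N:3]=[N+:2]=[N-:6].C[C:1]1=[CH:7]C1>>CC(C)(C)[N:3]1[N:2]=[N:6][C@@H:7]2C[C@:1]12C`.

What can you read from the drawing alone? N3-C1 forms and N6-C7 forms. Inside partner B, C1-C7 drops to a single bond. Inside partner A, N3-N2 drops to a single bond, while N2 and N6 stay linked in the product ring.

Now look at what sits on the reacting atoms. N3 carries a tert-butyl group, and C1 carries a methyl group. N6 is the bare end of the three nitrogens, and C7 holds only a hydrogen. Both carbons also belong to a three-membered ring, which survives in the product. That leaves you with questions. How long are the two new bonds at the saddle point? How much of the old bonding is still there?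

Take the distances to begin with. In the optimised saddle point, N6-C7 at the transition state, 2.16 Å, is shorter than N3-C1, 2.29 Å. For a yardstick, the finished ring has N3-C1 at 1.45 Å at the product end of the path and N6-C7 at 1.44 Å.

Distances are one measure; bond orders are another. A word on terms: by bond order is meant the Wiberg bond order in the IAO basis, by charge the IAO charge, at B3LYP-D3(BJ)/def2-SVP. On that measure, the bond order of N3-C1 at the transition state, 0.24, is smaller than that of N6-C7, 0.31. And the old bonds? The calculation finds a bond order of 1.56 for C1-C7 at the transition state, alongside a bond order of 1.47 for N3-N2 and a bond order of 2.11 for N2-N6. How far along is the bond making overall? Here the two forming bonds have made 27% of their change in bond order on average. Where does that place the saddle point between the two ends? The answer is that the transition state is early. As for the course of the path, the path has a single stage.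

Which partner's filled orbital meets which empty one? From the computed frontier orbitals, the gap from the HOMO of partner B to the LUMO of partner A at B3LYP-D3(BJ)/def2-SVP, 5.9 eV, is smaller than the gap from the HOMO of partner A to the LUMO of partner B at B3LYP-D3(BJ)/def2-SVP, 7.3 eV.

Only now do you need energies, and a convention for them: energies are given in electronic energy at ωB97M-V/def2-TZVP//B3LYP-D3(BJ)/def2-SVP in the gas phase, unless something else is named, and a barrier is counted from the separated molecules. How high is the climb? The computed result is a 15.8 kcal/mol barrier in electronic energy above the separated molecules at ωB97M-V/def2-TZVP//B3LYP-D3(BJ)/def2-SVP in the gas phase. Does the choice of functional matter? You can judge for yourself: on the geometries optimised at B3LYP-D3(BJ)/def2-SVP, the saddle point's and those of the minima on both sides, the barrier in electronic energy above the separated molecules in the gas phase comes to 10.3 kcal/mol at B3LYP-D3(BJ)/def2-SVP, 18.5 kcal/mol at M06-2X/def2-TZVP, 10.5 kcal/mol at PBE0-D3(BJ)/def2-SVP, 17.5 kcal/mol at ωB97X-D/def2-TZVP and 15.8 kcal/mol at ωB97M-V/def2-TZVP. And where does the step end? The product side comes out with a -51.4 kcal/mol reaction energy in electronic energy between the separate, relaxed molecules of the two sides at ωB97M-V/def2-TZVP//B3LYP-D3(BJ)/def2-SVP in the gas phase.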